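How high is the barrier of the step `CO/[CH:9]=[CH:2]/[CH:3]=[CH2:1].CC(=O)OC[CH:8]=[O:7]>>CO[C@H:9]1[CH:2]=[CH:3][CH2:1][O:7][C@H:8]1COC(C)=O`, and how close can a forecast from the structures alone come to the calculation?

Let us begin with what the forecaster could see, and what not. It had the two structures, the bonds that change, the level, the medium and the question. It had no number of the calculation at all.

The step drawn here, read from left to right, is a hetero-Diels-Alder reaction of a diene with a heterodienophile. Partner A is `[CH2:1]=[CH:3]/[CH:2]=[CH:9]/OC`, which bears C1, C2, C3 and C9, and partner B is `CC(=O)OC[CH:8]=[O:7]`, which bears O7 and C8.

Look at the drawing with me. In partner A a methoxy group stands on C9, at one end of a chain of four carbons, and C1 is the methylene end. In partner B, C8 is the aldehyde carbon, double-bonded to O7, and it bears the acetoxymethyl group. C9-C8 forms and C1-O7 forms, and a ring of six atoms closes in the product. C9-C2 and C3-C1 each drop to a single bond, C2-C3 rises to a double bond, and C8-O7 drops to a single bond.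

Now follow the forecaster's thinking. The forecaster reasoned that the methoxy group would push electron density along the chain, but it mistook C9 for the most nucleophilic site, which in this diene is the far end, C1. It expected C8 to be electrophilic. The forecaster concluded that C9 would attack C8. From there the forecaster expected C9-C8 to be the shorter forming bond at the transition state, and it expected C1-O7 to be considerably longer. The forecaster thought that charge flowing toward the carbonyl oxygen would keep C1-O7 long. It judged that the transition state would be central once the two forming bonds were averaged. For the barrier the forecaster reasoned that nothing would activate the carbonyl group. It expected the loss of freedom in bringing two molecules together to add a large penalty to the free energy.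

Now to the calculation. What follows is free energy (harmonic, 1 M) at ωB97M-V/def2-TZVP on geometries from B3LYP-D3(BJ)/def2-SVP in the gas phase, with each barrier counted from the separated molecules, wherever nothing else is named. For the step as a whole, the calculation arrives at a -5.6 kcal/mol reaction energy at ωB97M-V/def2-TZVP//B3LYP-D3(BJ)/def2-SVP in the gas phase, in free energy (harmonic, 1 M), between the separate, relaxed molecules of the two sides. Taken as electronic energy, the climb comes out as a barrier of 19.2 kcal/mol at B3LYP-D3(BJ)/def2-SVP in the gas phase, in electronic energy, above the separated molecules. Now the barrier itself. The barrier in free energy (harmonic, 1 M) above the separated molecules in the gas phase, always with the saddle point and the minima on both sides as optimised at B3LYP-D3(BJ)/def2-SVP, comes to 33.8 kcal/mol at B3LYP-D3(BJ)/def2-SVP, 43.4 kcal/mol at B3LYP/6-31G(d), 38.1 kcal/mol at M06-2X/6-311+G(d,p), 32.4 kcal/mol at PBE0-D3(BJ)/def2-SVP and 40.3 kcal/mol at ωB97M-V/def2-TZVP. The blind forecast of 31.0 kcal/mol for the barrier in free energy (harmonic, 1 M) above the separated molecules at ωB97M-V/def2-TZVP//B3LYP-D3(BJ)/def2-SVP in the gas phase was 9.3 kcal/mol too low.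

Next, the cost of distorting each partner into its shape at the transition state. The electronic distortion energy of partner B at B3LYP-D3(BJ)/def2-SVP in the gas phase, 17.2 kcal/mol, is smaller than that of partner A, 29.8 kcal/mol. Against that cost stands an electronic interaction energy of -27.7 kcal/mol between the two distorted partners at the transition state at B3LYP-D3(BJ)/def2-SVP in the gas phase.

Turn now to the geometry of the saddle point. The optimised structure has C9-C8 at 2.06 Å at the transition state. The forecast of 2.05 Å for C9-C8 was 0.01 Å too short, which counts as a hit. The other forming bond comes next, and the same structure has C1-O7 at 1.97 Å. The forecast of 2.50 Å for C1-O7 was 0.53 Å too long. The finished ring has C9-C8 at 1.55 Å at the product end of the path and C1-O7 at 1.42 Å.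

What remains is the look of the transition state. The charges are IAO charges and the bond orders are of Wiberg's kind, in the IAO basis, at B3LYP-D3(BJ)/def2-SVP. The bond order of C9-C8 at the transition state, 0.45, and that of C1-O7, 0.41, are about the same. Inside the old chain the calculation has a C2-C3 bond order of 1.46 at the transition state, a C9-C2 bond order of 1.32 and a C3-C1 bond order of 1.43. The carbonyl bond of partner B shows a C8-O7 bond order of 1.40. The path runs in one stage, and along the path C9-C8 and C1-O7 change together. The computed structure has a synchronicity of 0.95 at the transition state. C9-C8 has made 46% of its change in bond order at the transition state, and C1-O7 has made 42% of its change in bond order. The two forming bonds have made 44% of their change in bond order on average. The blind forecast that the transition state would be central holds: the saddle point is central.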